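`C[C:5](=[O:2])[C:8](O)(O)[C:7](=O)O`

Four atoms make up the ring at the saddle point: O2, C5, C8 and C7. In the starting material `C[C:5](=[O:2])[C:8](O)(O)[C:7](=O)O`, C5 is the ketone carbon, carrying a methyl group and the double bond to O2. Next to it sits C8, which holds two hydroxyl groups, and C8 in turn carries the carboxylic acid carbon C7. The product is `C[C:5]([O:2][C:7](=O)O)=[C:8](O)O`. Reading one structure against the other, the acid group leaves carbon and ends up on oxygen: C7-O2 forms and C8-C7 breaks. Around them the drawn bonds shift as well. C5-O2 drops to a single bond, and C8-C5 rises to a double bond. What was a ketone with an acid two carbons away becomes a carbonic acid half ester of an enol whose far end, C8, keeps both hydroxyl groups.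

The saddle point and the minima on either side of it were optimised at B3LYP-D3(BJ)/def2-SVP, and the other two levels are single points on those structures. For someone who only wants to use such a result, the questions are practical. How high is the climb from the keto acid to this four-atom ring? How does that figure differ when the same structures are evaluated at another level? And what does the product cost relative to the starting material?

A word on bookkeeping comes before any energy: barriers are counted from the minimum at the reactant end of the path; unless something else is named they are given in electronic energy, in the gas phase, at B3LYP-D3(BJ)/def2-SVP.

The shifts are told ahead of the barriers. Starting with the level that keeps the same basis set, set against B3LYP-D3(BJ)/def2-SVP, B3LYP/def2-SVP//B3LYP-D3(BJ)/def2-SVP moves the barrier, counted from the minimum at the reactant end of the path, by 0.7 kcal/mol, which counts as about the same, both in electronic energy in the gas phase. Turning to the remaining level, set against B3LYP-D3(BJ)/def2-SVP, M06-2X/def2-TZVP//B3LYP-D3(BJ)/def2-SVP raises the barrier, counted from the minimum at the reactant end of the path, by 2.1 kcal/mol, both in electronic energy in the gas phase.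

Now the climb itself. For the migration of C7 from C8 to O2, the barrier in electronic energy above the minimum at the reactant end of the path in the gas phase, always with the saddle point and the minima on both sides as optimised at B3LYP-D3(BJ)/def2-SVP, comes to 62.3 kcal/mol at B3LYP-D3(BJ)/def2-SVP, 61.6 kcal/mol at B3LYP/def2-SVP and 64.3 kcal/mol at M06-2X/def2-TZVP.

That leaves the energy balance between the two ends. At the geometry's own level the calculation finds a reaction energy in electronic energy between the minima at the two ends of the path at B3LYP-D3(BJ)/def2-SVP in the gas phase that comes to 6.2 kcal/mol. The first of the single points yields a reaction energy in electronic energy between the minima at the two ends of the path at B3LYP/def2-SVP//B3LYP-D3(BJ)/def2-SVP in the gas phase that comes to 5.3 kcal/mol. The remaining single point has a reaction energy in electronic energy between the minima at the two ends of the path at M06-2X/def2-TZVP//B3LYP-D3(BJ)/def2-SVP in the gas phase that comes to 5.4 kcal/mol.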